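What is the barrier of the step `O=S(=O)(c1ccccc1)[N:3]=[N+:8]=[N-:7].C/[CH:4]=[CH:1]/C=O>>C[C@H:4]1[N:3](S(=O)(=O)c2ccccc2)[N:8]=[N:7][C@@H:1]1C=O`, and how far does its number depend on what is counted?

As drawn, N3 carries the benzenesulfonyl group and stands at one end of the azide chain N3, N8, N7, with N7 bare at the other end. The alkene carbons are C4, which carries the methyl group, and C1, which carries the aldehyde group. N3-C4 and N7-C1 are the two bonds that form, and a ring of five atoms closes.

The step drawn here, read from left to right, is a 1,3-dipolar cycloaddition of an azide to an alkene.

The forecaster reasoned that the sulfonyl group left the azide electron-poor and that the aldehyde left the alkene electron-poor. It judged that neither frontier-orbital pairing would be especially favourable, and it expected a slow step. The exchange of pi bonds for sigma bonds should release energy, and the forecaster expected the lost conjugation of the aldehyde with the alkene to take part of that back.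

Barriers are counted from the separated molecules; unless something else is named they are given in electronic energy, in the gas phase, at ωB97M-V/def2-TZVP//B3LYP-D3(BJ)/def2-SVP. The calculation arrives at a barrier in electronic energy above the separated molecules at ωB97M-V/def2-TZVP//B3LYP-D3(BJ)/def2-SVP in the gas phase that comes to 17.0 kcal/mol. On the height of this climb, the blind forecast of 28.0 kcal/mol for the barrier in electronic energy above the separated molecules at ωB97M-V/def2-TZVP//B3LYP-D3(BJ)/def2-SVP in the gas phase lies 11.0 kcal/mol over the calculated value.

With zero-point energy included, the figure is a barrier in electronic energy with zero-point energy above the separated molecules at ωB97M-V/def2-TZVP//B3LYP-D3(BJ)/def2-SVP in the gas phase that comes to 18.4 kcal/mol. Enthalpy comes next, with a barrier in enthalpy above the separated molecules at ωB97M-V/def2-TZVP//B3LYP-D3(BJ)/def2-SVP in the gas phase that comes to 17.7 kcal/mol. The step to free energy brings a barrier in free energy (harmonic, 1 atm) above the separated molecules at ωB97M-V/def2-TZVP//B3LYP-D3(BJ)/def2-SVP in the gas phase that comes to 31.9 kcal/mol.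

The treatment of low modes after Grimme gives each vibration an entropy between that of a harmonic oscillator and that of a free rotor, the closer to the rotor the softer the vibration, while zero-point energy and enthalpy stay harmonic. With that treatment, the saddle point stands at a barrier in free energy (low modes after Grimme, 1 atm) above the separated molecules at ωB97M-V/def2-TZVP//B3LYP-D3(BJ)/def2-SVP in the gas phase that comes to 32.5 kcal/mol. A change of standard state gives a barrier in free energy (harmonic, 1 M) above the separated molecules at ωB97M-V/def2-TZVP//B3LYP-D3(BJ)/def2-SVP in the gas phase that comes to 30.0 kcal/mol. The same change, with the low modes treated as above, gives a barrier in free energy (low modes after Grimme, 1 M) above the separated molecules at ωB97M-V/def2-TZVP//B3LYP-D3(BJ)/def2-SVP in the gas phase that comes to 30.6 kcal/mol.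

The other question is the level of theory. Keeping the structures of the saddle point and of the minima on both sides as B3LYP-D3(BJ)/def2-SVP gave them, the barrier in electronic energy above the separated molecules in the gas phase is 9.1 kcal/mol at B3LYP-D3(BJ)/def2-SVP, 14.7 kcal/mol at PBE0-D3(BJ)/def2-TZVP, 13.7 kcal/mol at ωB97X-D/def2-SVP, 19.8 kcal/mol at ωB97X-D/def2-TZVP and 17.0 kcal/mol at ωB97M-V/def2-TZVP. Three comparisons start from the level of the geometry. In the first, going from B3LYP-D3(BJ)/def2-SVP to ωB97X-D/def2-SVP//B3LYP-D3(BJ)/def2-SVP, in electronic energy in the gas phase, raises the barrier, counted from the separated molecules, by 4.6 kcal/mol. In the second, going from B3LYP-D3(BJ)/def2-SVP to PBE0-D3(BJ)/def2-TZVP//B3LYP-D3(BJ)/def2-SVP, in electronic energy in the gas phase, raises the barrier, counted from the separated molecules, by 5.6 kcal/mol. In the third, going from B3LYP-D3(BJ)/def2-SVP to ωB97X-D/def2-TZVP//B3LYP-D3(BJ)/def2-SVP, in electronic energy in the gas phase, raises the barrier, counted from the separated molecules, by 10.7 kcal/mol.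

Where the step leads remains to be said. The path ends with a -21.1 kcal/mol reaction energy in electronic energy between the minima at the two ends of the path at ωB97M-V/def2-TZVP//B3LYP-D3(BJ)/def2-SVP in the gas phase. The geometry's level shows a -14.1 kcal/mol reaction energy in electronic energy between the minima at the two ends of the path at B3LYP-D3(BJ)/def2-SVP in the gas phase. The separated molecules have a -26.6 kcal/mol reaction energy in electronic energy between the separate, relaxed molecules of the two sides at ωB97M-V/def2-TZVP//B3LYP-D3(BJ)/def2-SVP in the gas phase. The blind forecast of -18.0 kcal/mol for the reaction energy in electronic energy between the separate, relaxed molecules of the two sides at ωB97M-V/def2-TZVP//B3LYP-D3(BJ)/def2-SVP in the gas phase lies 8.6 kcal/mol over the calculated value.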